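Here is `CC(=O)[CH2:5][C@@H:3]([O:9][C:2](C)=[O:8])C(F)(F)F`: what can it become, and how high is each barrier on the way?

Good question, and the place to begin is the drawing. C3 carries a trifluoromethyl group, one hydrogen and the oxygen O9 of an acetate group. O9 is joined to C2, and C2 carries the carbonyl oxygen O8 and a methyl group. Next to C3 stands C5, a methylene carbon. C5 carries an acetyl group and two hydrogens, and H5 is the one that moves. Count along the chain from H5 through C5, C3, O9 and C2 to O8 and you meet six atoms.

Now the fork. One path is drawn as `CC(=O)[CH2:5][C@H:3](C(F)(F)F)[O:9][C:2](C)=[O:8]>>CC(=O)/[CH:5]=[CH:3]/C(F)(F)F.C[C:2](=[O:9])[OH:8]`, and it gives the E-alkene `CC(=O)/C=C/C(F)(F)F`. The other is drawn from `CC(=O)C[C@H](OC(C)=O)C(F)(F)F` as `CC(=O)[CH2:5][C@@H:3](C(F)(F)F)[O:9][C:2](C)=[O:8]>>CC(=O)/[CH:5]=[CH:3]\C(F)(F)F.C[C:2](=[O:9])[OH:8]`, and it gives the Z-alkene `CC(=O)/[CH:5]=[CH:3]\C(F)(F)F`. The reactants drawn for these paths are mirror images, and either enantiomer can take either path. Both paths release `C[C:2](=[O:9])[OH:8]`, and the bonds are the same on both. H5-O8 forms, while H5-C5 and C3-O9 break. C5-C3 rises to a double bond, O9-C2 rises to a double bond, and C2-O8 drops to a single bond. What differs is the alkene: in the E-alkene the acetyl group and the trifluoromethyl group stand on opposite sides of C5-C3, and in the Z-alkene they stand on the same side. At each transition state the reacting atoms form a ring of six atoms, and in both transition states the ketone's carbonyl group is s-cis to the forming C5-C3 double bond.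

What can be foreseen from this? The forecaster reasoned that the electronic effects of the ketone and the trifluoromethyl group would cancel between the paths. The forecaster pictured the two groups side by side on the Z-alkene path. It reasoned that they would repel each other there, and that they would stay apart on the E-alkene path. The forecaster expected that the E-alkene path would have the lower barrier. It also guessed a size for the gap.

What follows is electronic energy at ωB97M-V/def2-TZVP on geometries from B3LYP-D3(BJ)/def2-SVP in the gas phase, with each barrier counted from the reactant at its lowest located minimum, wherever nothing else is named. Now the two barriers. The blind forecast that the E-alkene path would have the lower barrier holds: the barrier in electronic energy above the reactant at its lowest located minimum at ωB97M-V/def2-TZVP//B3LYP-D3(BJ)/def2-SVP in the gas phase on the E-alkene path, 43.2 kcal/mol, is lower than that on the Z-alkene path, 49.5 kcal/mol. The blind forecast of 3.0 kcal/mol for the gap by which the E-alkene path would lie below the other, both barriers taken in electronic energy above the reactant at its lowest located minimum at ωB97M-V/def2-TZVP//B3LYP-D3(BJ)/def2-SVP in the gas phase, came out 3.3 kcal/mol too small. Put directly, the barrier in electronic energy above the reactant at its lowest located minimum at ωB97M-V/def2-TZVP//B3LYP-D3(BJ)/def2-SVP in the gas phase of the E-alkene path lies 6.3 kcal/mol below that of the Z-alkene path, and the E-alkene path is favoured over the Z-alkene path, of the paths computed.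

What do the two transition states look like? Take the E-alkene path first. Its saddle point has H5-O8 at 1.12 Å and H5-C5 at 1.53 Å and C3-O9 at 1.74 Å at the E-alkene transition state. The other saddle point has H5-O8 at 1.07 Å and H5-C5 at 1.64 Å and C3-O9 at 1.72 Å at the Z-alkene transition state. To follow how far each bond has come, one convention is needed: the bond orders are of Wiberg's kind, in the IAO basis, at B3LYP-D3(BJ)/def2-SVP. The two paths are about the same in the C3-O9 distance and the share of its change in bond order that C3-O9 has made, all at the transition state.

The differences lie with the moving hydrogen. Start with the bond it leaves: H5-C5 at the E-alkene transition state, 1.53 Å, is shorter than that bond at the Z-alkene transition state, 1.64 Å. At its other end, H5-O8 at the Z-alkene transition state, 1.07 Å, is shorter than that bond at the E-alkene transition state, 1.12 Å. The bond orders tell of the same two bonds: the share of its change in bond order that H5-C5 has made at the E-alkene transition state, 70%, is smaller than that at the Z-alkene transition state, 77%. For the bond that forms, the share of its change in bond order that H5-O8 has made at the Z-alkene transition state, 72%, is larger than that at the E-alkene transition state, 66%.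

Within each transition state the three bonds can be compared as well. At the E-alkene transition state, H5-C5 is further along than C3-O9, and H5-C5 and H5-O8 are about equally far along at the E-alkene transition state. At the Z-alkene transition state, H5-C5 is further along than C3-O9, and H5-C5 and H5-O8 are about equally far along at the Z-alkene transition state.

Now the reaction energies. The reaction energy in electronic energy between the separate, relaxed molecules of the two sides at ωB97M-V/def2-TZVP//B3LYP-D3(BJ)/def2-SVP in the gas phase on the Z-alkene path, 23.4 kcal/mol, is higher than that on the E-alkene path, 18.3 kcal/mol. One further comparison of the barriers remains. The barrier in electronic energy above the reactant at its lowest located minimum at B3LYP-D3(BJ)/def2-SVP in the gas phase on the Z-alkene path, 45.5 kcal/mol, is higher than that on the E-alkene path, 39.7 kcal/mol.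

Does the H5-C5 distance at the transition state go along with the barrier in this pair?

In this pair the lower barrier in electronic energy above the reactant at its lowest located minimum at ωB97M-V/def2-TZVP//B3LYP-D3(BJ)/def2-SVP in the gas phase goes with the shorter H5-C5 distance at the transition state.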